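What barrier does the step `C[N:6]([CH:3]=O)[C:8](=O)[NH2:4]>>C[N:6]=[C:8]=O.O=[CH:3][NH2:4]` have in each of two kinds of calculation on one set of geometries, where does the gap between them stand among the steps of its class, and what allowance does that give for a next step? As drawn, N6 bears three groups: a methyl group, the formyl carbon C3 and the carbonyl carbon C8. The bonds that change in this step: a carbon-nitrogen bond forms, two carbon-nitrogen bonds break and a carbon-nitrogen single bond becomes a double bond; the members of its class, steps that start from one molecule, drawn from a public data set and recomputed here, share this pattern. In the steps of one class the same bonds change and the same ones share an atom; the members have at most 10 non-hydrogen atoms. The single reactant is a urea with a formyl group on its methylated nitrogen N6. Its other nitrogen, N4, is an amino group with two hydrogens, and it stands on C8 with no bond to C3. C3 carries one hydrogen and a doubly bound oxygen; C8 carries a doubly bound oxygen as well. N4-C3 is the new bond, and N6-C3 and C8-N4 break. At the saddle point the reacting atoms N4, C3, N6 and C8 form a ring of four atoms. Two molecules come out: methyl isocyanate, where N6-C8 rises to a double bond and C8 now has two double bonds, and formamide, where C3 bears N4 as its amino group.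

Both barriers are electronic energies in the gas phase, counted from the minimum at the reactant end of the path, on geometries from B3LYP-D3(BJ)/def2-SVP. The barrier of this step: 55.6 kcal/mol at B3LYP/def2-SVP; 56.0 kcal/mol at B3LYP-D3(BJ)/def2-SVP; the move, +0.4 kcal/mol. Its class, 162 steps computed alike, has a median of -0.7 kcal/mol for that change, with eight of ten from -1.6 kcal/mol to +0.2 kcal/mol: this step lies over the upper end of that span. A median move of -0.7 kcal/mol is less than the scatter around it: the allowance counts for more than the median; take the barrier at B3LYP/def2-SVP of a next step computed alike and add the median of its class; the barrier at B3LYP-D3(BJ)/def2-SVP should lie within 0.9 kcal/mol of that: in the class itself that held for eight of ten or more of the steps. With nothing added this step's barriers at B3LYP/def2-SVP and at B3LYP-D3(BJ)/def2-SVP lie 0.4 kcal/mol apart; once the median is added the distance is 1.1 kcal/mol (the sum: 54.9 kcal/mol): outside the allowance; on this step the median added makes the miss larger, not smaller. This step belongs to the 162 steps counted.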